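Which atoms carry labels, and what is each in its own molecule? `N[CH:9]=[O:1].C[CH:11]1[CH:7]=[CH:3]1>>C/[CH:11]=[CH:3]\[CH:7]1[O:1][CH:9]1N` is the first reaction. Two molecules stand on the left. One is formamide, `N[CH:9]=[O:1]`: C9 is the carbonyl carbon, with one hydrogen, the amino group and a double bond to O1, the carbonyl oxygen. The nitrogen has no label. The other molecule, `C[CH:11]1[CH:7]=[CH:3]1`, is a hydrocarbon: a three-membered carbon ring with one double bond and one methyl group. C7 and C3 are the two ends of the ring double bond, each with one hydrogen. C11 is the saturated ring carbon; it holds the methyl group and is joined to both C7 and C3.

Now what changes, read off the two sides. C9-C7 forms and C7-O1 forms. C7 ends up joined to both atoms of the old carbonyl group. C7-C11 breaks, which opens the carbon ring. C9-O1 drops to a single bond. C7-C3 drops to a single bond. C3-C11 rises to a double bond. The product `C/[CH:11]=[CH:3]\[CH:7]1[O:1][CH:9]1N` holds a three-membered ring with an oxygen in it, an epoxide. Its members are C7, O1 and C9. C9 still has the amino group and its hydrogen. C7 carries a propenyl chain: C3, then C11, then the methyl group, with the double bond drawn cis. Count for my own check: two bonds form, one breaks, three change their drawn order.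

`C=[C:10]1O[CH:5]=[C:8]=[CH:13][C:14]1=C>>C=[C-:10]/[O+]=[CH:5]\[C:8]1=[CH:13][C:14]1=C` is the second reaction. One molecule stands on the left, `C=[C:10]1O[CH:5]=[C:8]=[CH:13][C:14]1=C`, a six-membered ring of five carbons and one oxygen. Going round: C10, the oxygen (unlabelled), C5, C8, C13, C14, and back to C10. C10 and C14 are neighbours, and each bears a methylene group outside the ring through a double bond. C5, C8 and C13 are an allene unit inside the ring: C8 is the middle carbon, with double bonds to both sides and no hydrogen, while C5 and C13 have one hydrogen each. C5 is also the carbon next to the oxygen.

The changes here: C14-C8 forms. C10-C14 breaks. C5-C8 drops to a single bond. In the product `C=[C-:10]/[O+]=[CH:5]\[C:8]1=[CH:13][C:14]1=C` the six-membered ring is gone and a three-membered carbon ring stands in its place. Its members are C8, C13 and C14; C14 keeps its outside methylene group, and C8 and C13 are still drawn with a double bond between them. From C8 a chain leads out: C5, the oxygen, C10, the other methylene group. The oxygen is drawn with a double bond to C5 and a formal positive charge, C10 with a formal negative charge. Count: one bond forms, one breaks.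

Side by side, from the drawings alone. The first reaction has a nitrogen, the second has none. The product of the first reaction is drawn without formal charges, the product of the second with a pair of them. The first reaction has a methyl group throughout and two saturated ring carbons at the end; in the second reaction every carbon is unsaturated on both sides of the arrow. Both reactions involve a three-membered carbon ring and an oxygen bound to carbon. The first reaction opens its carbon ring and closes an oxygen-containing one; the second reaction opens a six-membered ring and closes a three-membered carbon one.

For the bookkeeping that comes next, two molecules go into the first reaction, one into the second reaction; in neither is a hydrogen among the atoms whose bonds form or break.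

How high is each barrier, and what does each kind of energy make of it? All barriers here stand at ωB97M-V/def2-TZVP on geometries from B3LYP-D3(BJ)/def2-SVP in the gas phase; the first reaction's barriers are counted from the separated molecules, the second's from the minimum at the reactant end of the path. Zero-point and thermal terms come from the frequencies at B3LYP-D3(BJ)/def2-SVP, at 298.15 K. From electronic energy to free energy, the first reaction's barrier in kcal/mol reads 65.8, 67.3 (zero-point energy added), 66.2 (enthalpy), 79.7 (free energy, harmonic, 1 atm), 77.9 (free energy, low modes after Grimme, 1 M). From electronic energy to free energy, the second reaction's barrier in kcal/mol reads 80.8, 77.4 (zero-point energy added), 77.8 (enthalpy), 77.1 (free energy, harmonic, 1 atm), 77.1 (free energy, low modes after Grimme, 1 M).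

For zero-point energy, zero-point energy shifts the second reaction's barrier by -3.4 kcal/mol and the first reaction's by +1.5 kcal/mol; 4.9 kcal/mol lies between the two steps, and the lower one is the second reaction's. Which single step moves each barrier most? In the calculation the step that moves the barrier most is the entropy term in the first reaction (+13.5 kcal/mol) and zero-point energy in the second (-3.4 kcal/mol). Next, from enthalpy to free energy (harmonic, 1 atm) the first reaction's barrier shifts by +13.5 kcal/mol and the second reaction's by -0.7 kcal/mol; 14.2 kcal/mol lies between the two steps, and the higher one is the first reaction's. The closing entry of each list also changes the standard state. At 298.15 K a move of the standard state from 1 atm to 1 M takes 1.9 kcal/mol (RT ln 24.46) off a free-energy barrier where two molecules become one saddle point, as in the first reaction; where one species goes in, as in the second reaction, it changes nothing. In which order do the two barriers stand at the two ends of the list? The second reaction's barrier is the higher by 15.0 kcal/mol in electronic energy and the lower by 0.8 kcal/mol in free energy (low modes after Grimme, 1 M): the two have changed places. And in other pairs of this kind? The step from enthalpy to free energy is the higher for the reaction from two molecules, as in 100 of 100 pairs of this kind. Two molecules that move and turn freely become one structure at the saddle point; motions of whole molecules become vibrations, entropy is lost, and at 298.15 K that loss raises the free-energy barrier.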